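`[BH3-:7][NH3+:6].C1COC([C:3](C2CC2)=[O:8])O1>>[BH2:7][NH2:6].C1COC([C@@H:3](C2CC2)[OH:8])O1`

`[BH3-:7][NH3+:6].FC(F)[C:3](C1CC1)=[O:8]>>[BH2:7][NH2:6].FC(F)[C@H:3](C1CC1)[OH:8]`

The pair shown is made of two reactions of a single class: from left to right as drawn, a transfer of two hydrogens from an amine borane to a carbonyl group each time.

In both the 1,3-dioxolan-2-yl member and the difluoromethyl member, the left-hand side pairs one amine borane with one ketone. In the amine borane, H7 stands on boron B7 and H6 on nitrogen N6, and B7 is bonded to N6. In the ketone, the carbonyl carbon C3 is double-bonded to O8 and also bears a cyclopropyl ring. The right-hand side pairs a secondary alcohol with the boron-nitrogen compound that lacks H7 and H6. H7-C3 and H6-O8 are the two new bonds; B7-H7 and H6-N6 are lost, and C3-O8 drops to a single bond. C3 now bears the former H7 and a hydroxyl group made of O8 and the former H6. The one group changed from member to member is the remaining substituent on C3. The 1,3-dioxolan-2-yl member has there a five-membered ring with two oxygen atoms, attached through the ring carbon that lies between them; the difluoromethyl member has a carbon bearing two fluorine atoms and one hydrogen. On both sides of each reaction this group is bonded directly to C3, an atom whose bonds change, and stands two bonds from O8.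

The four reaction energies are electronic energies, computed at B3LYP-D3(BJ)/def2-SVP; a difference of 1.0 kcal/mol or less is too close to call; above that, the lower reaction energy is the more negative or less positive one; a reaction energy is, for both members, the difference between the separate, relaxed molecules of the two sides, left-hand side subtracted from right-hand side; the structures of reactants and products were optimised once, in the gas phase, and both media use them. In the gas phase the reaction energy of the 1,3-dioxolan-2-yl member is -21.4 kcal/mol and that of the difluoromethyl member -22.3 kcal/mol: a difference of 0.9 kcal/mol, too close to call. In a conductor-like polarizable continuum model of toluene the 1,3-dioxolan-2-yl member shows a reaction energy of -14.6 kcal/mol, the difluoromethyl member one of -16.3 kcal/mol; the two differ by 1.7 kcal/mol, with the difluoromethyl member the lower. The difference, the difluoromethyl member's reaction energy less the 1,3-dioxolan-2-yl member's, is itself a reaction energy: that of a formal exchange, the difluoromethyl member's reaction run forwards and the 1,3-dioxolan-2-yl member's run backwards. The shifts from the gas phase to the conductor-like model of toluene are +6.8 kcal/mol (the 1,3-dioxolan-2-yl member) and +6.0 kcal/mol (the difluoromethyl member); that takes the difference from -0.9 kcal/mol to -1.7 kcal/mol: a change of 0.8 kcal/mol. In this class, where 271 pairs of 249 reactions are counted, 0.4 kcal/mol is the median size of a difference's change, 5.8 kcal/mol that of a reaction energy's shift; in eight pairs out of ten the change is 0.7 kcal/mol or less; a lower member is named in the gas phase in 198 pairs; in the conductor-like model of toluene that member stays lower in 190, gives way in none, and the call is too close in 8; this pair was itself counted. If the pair is a new one of this class, carry the difference in the gas phase over unchanged; eight times out of ten the difference in the conductor-like model of toluene lies within 0.7 kcal/mol of that; the ranking is kept in 190 of 198 ranked pairs; the 0.4 kcal/mol of a difference compares with 5.8 kcal/mol for a reaction energy on its own: at least double; the accuracy of the continuum model is not what these counts test. For this pair the rule is off by 0.8 kcal/mol, a miss outside the 0.7 kcal/mol that covers eight pairs in ten; the call is too close in the gas phase; in the conductor-like model of toluene the lower reaction energy belongs to the difluoromethyl member.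

How often such an estimate holds was counted on some computed cases of the class; for further cases it may hold less often.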